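`[H]/N=[CH:4]\[C:3](=C)[N:2]=[CH2:7]`

The bonds to make and break lie among the labelled atoms N2, C3, C4 and C7 of this reaction: `[H]/N=[CH:4]\[C:3](=C)[N:2]=[CH2:7]>>[H]/N=[CH:4]\[N+:2](=[CH2:7])[C-:3]=C`. The bonds that change in this step: a carbon-nitrogen bond forms and a carbon-carbon bond breaks; the members of its class, steps that start from one molecule, drawn from two public data sets and recomputed here, share this pattern. For the class it counts which bonds change and which of them share an atom, nothing else in the molecule; no member has more than 10 non-hydrogen atoms.

What do you have in the reactant? You have an open chain with no ring in it. Start at C3, the branching carbon: its three neighbours are C4, N2 and a methylene end joined to it by a double bond. C4 carries one hydrogen and has a double bond to a nitrogen that bears a hydrogen of its own. N2 stands between C3 and C7, with a single bond to C3 and a double bond to C7, the second methylene end. Which atom has to travel? Follow the labels and you see it: C3-C4 breaks and C4-N2 forms in the same step, which carries C4, with its hydrogen and its nitrogen partner, from C3 over to N2. What is new in the product? N2 now bears three carbons, C3, C4 and C7, and a formal positive charge. C3 has two neighbours, N2 and its methylene end, and bears a formal negative charge.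

Geometries from B3LYP-D3(BJ)/def2-SVP; on them electronic energies in the gas phase, barriers from the minimum at the reactant end of the path. This step's barrier reads 75.9 kcal/mol at B3LYP/def2-SVP and 76.7 kcal/mol at B3LYP-D3(BJ)/def2-SVP, a move by +0.8 kcal/mol. In its class, 297 steps computed alike, the same change comes to -0.3 kcal/mol in the median and to between -1.0 kcal/mol and +0.4 kcal/mol in eight of ten: this step lies over the upper end of that span. In the median the class hardly moves, by -0.3 kcal/mol: what matters is the allowance; for a next step of this class computed alike, add the class's median to its barrier at B3LYP/def2-SVP and allow 0.7 kcal/mol either way for the barrier at B3LYP-D3(BJ)/def2-SVP: the sum lay that near in eight of ten or more of the steps counted. Left as it stands, this step's 75.9 kcal/mol at B3LYP/def2-SVP lies 0.8 kcal/mol from its barrier at B3LYP-D3(BJ)/def2-SVP; the sum with the median, 75.6 kcal/mol, is 1.1 kcal/mol off, outside the allowance; for this one step adding the median widens the miss. This step belongs to the 297 steps counted.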